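The question is how far along its path the saddle point of this step lies, how that goes with the reaction energy, and whether this step goes with its class.

The step as drawn is `CC(=O)[C:4]#[N+:8][O-:7].CO[C@H](C)[CH:6]=[O:2]>>CO[C@H](C)[C@H:6]1[O:7][N:8]=[C:4](C(C)=O)[O:2]1`. C4 is the carbon of the nitrile oxide `CC(=O)[C:4]#[N+:8][O-:7]`, and it bears an acetyl group: the carbonyl carbon of that group is bonded straight to C4, and a methyl group stands on that carbonyl carbon. The other neighbour of C4 is N8, and N8 carries O7, with the formal plus charge on N8 and the formal minus charge on O7. C6 is the carbonyl carbon of the aldehyde `CO[C@H](C)[CH:6]=[O:2]`. It carries O2 by a double bond, one hydrogen, and a side chain. The carbon next to C6 in that chain is a stereocentre, and it bears a methoxy group, a methyl group and a hydrogen.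

The step drawn here, read from left to right, is a 1,3-dipolar cycloaddition of a nitrile oxide to a carbonyl group.

Two bonds form. C4-O2 closes between the carbon of the nitrile oxide and the oxygen of the aldehyde, and O7-C6 closes between the oxygen of the nitrile oxide and the carbon of the aldehyde. So the carbon end of the three-atom unit C4, N8, O7 takes the oxygen of the carbonyl group, and the oxygen end takes its carbon. O2-C6 drops to a single bond. C4-N8, a triple bond in the drawing of the reactant, stands as a double bond in the product `CO[C@H](C)[C@H:6]1[O:7][N:8]=[C:4](C(C)=O)[O:2]1`. N8-O7 is drawn single on both sides, and the product carries no formal charges on N8 and O7.

Counting round the product, C6, O7, N8, C4 and O2 make a five-membered ring. The acetyl group stays on C4, which now also carries O2 and N8. C6 keeps its hydrogen and its side chain, now carries O2 and O7, and is drawn as a stereocentre beside the one that bears the methoxy group. At the saddle point the reacting atoms form a ring of five atoms. The question now turns on C4-O2 and O7-C6, the two new bonds, on the path that joins the two partners to the product.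

A bond's progress is the share made of its change in Wiberg bond order from end to end of the path; the energies, electronic, in the gas phase, at B3LYP-D3(BJ)/def2-SVP, count from the complex of the two partners. 16.8 kcal/mol is the barrier, -23.5 kcal/mol the reaction energy. The saddle point in numbers: C4-O2 1.94 Å (bond order 0.33) and O7-C6 2.17 Å (bond order 0.29). The 50 steps of its class, computed alike, have a median of 30% for how far the two forming bonds have come at the saddle point, and eight of ten lie between 27% and 31%; here it is 31% on the mean: this step lies at the upper edge of that span, within a point of its end. Halved at the median of their reaction energies, -28.4 kcal/mol, these steps show a median of 29% at the saddle points of the more downhill half and of 31% in the other half: in this class the bonds have come less far at the saddle points of the more downhill steps; this step is of the less downhill half. Over 154 classes computed alike the classes' saddle points lie at a median of 26% in the most downhill third of the classes, by their median reaction energies (-108.0 kcal/mol to -35.0 kcal/mol), of 39% in the middle third and of 51% in the third at the uphill end (-10.0 kcal/mol to +38.3 kcal/mol); this step's class, at -28.4 kcal/mol, stands in the middle third; for related steps textbooks know this direction, the more downhill the earlier the saddle point, as the Hammond postulate. On a next step of this step's class allow for 3 points to either side of the class's median: eight of ten or more of its steps lie within that; less far the more downhill that next step is. This step's reaction energy is better taken from ωB97M-V/def2-TZVP, which on the same geometries gives -32.1 kcal/mol. At ωB97M-V/def2-TZVP the median reaction energy for this step's class would be about -38 kcal/mol in place of -28.4 kcal/mol.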